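`C[C:5](=[O:6])[CH:2]=[C:1]=[O:9].C[C:8](CC(F)F)=[O:4]`

O6-C8 and C1-O4 are the two bonds that have to be made, and no bond has to be broken outright, in the reaction as drawn: `C[C:5](=[O:6])[CH:2]=[C:1]=[O:9].C[C:8](CC(F)F)=[O:4]>>C[C:5]1=[CH:2][C:1](=[O:9])[O:4][C@@:8](C)(CC(F)F)[O:6]1`. The step drawn here, read from left to right, is a [4+2] cycloaddition of an alpha-oxoketene with a carbonyl compound to a 1,3-dioxin-4-one. One reactant is the alpha-oxoketene `C[C:5](=[O:6])[CH:2]=[C:1]=[O:9]`: C1 is the ketene carbon, doubly bonded to both C2 and O9, and C2, which carries one hydrogen, links it to C5, the carbonyl carbon of an acetyl group with O6 as its oxygen. The other reactant is the ketone `C[C:8](=[O:4])CC(F)F`: its carbonyl carbon C8, doubly bonded to O4, bears a methyl group and a methylene group that ends in a difluoromethyl group. The product is `C[C:5]1=[CH:2][C:1](=[O:9])[O:4][C@@:8](C)(CC(F)F)[O:6]1`, with a six-membered ring of O6, C5, C2, C1, O4 and C8. The new bond O6-C8 joins the acetyl oxygen to the ketone carbon, and the new bond C1-O4 joins the ketene carbon to the ketone oxygen. C8-O4 drops to a single bond, O6-C5 drops to a single bond, and C2-C1 drops to a single bond. C5-C2 rises to a double bond. C8 is bonded to both ring oxygens and is drawn with a defined configuration. All energies are electronic energies in the gas phase; the geometries come from B3LYP-D3(BJ)/def2-SVP and stay the same at both levels; reaction energies are differences between the separate, relaxed molecules of the two sides. From M06-2X/def2-TZVP to ωB97M-V/def2-TZVP this step's reaction energy goes from -30.9 kcal/mol to -29.3 kcal/mol: the reaction energy shifts by +1.6 kcal/mol. In this class, with 473 steps counted, the shift has its median at +1.9 kcal/mol; +1.2 kcal/mol to +2.5 kcal/mol holds eight of ten; among those counted, this step lies inside that span. Given a further step of the class, its reaction energy at M06-2X/def2-TZVP plus 1.9 kcal/mol stands for the one at ωB97M-V/def2-TZVP, allowing 0.7 kcal/mol, as far as that span reaches from the median; it is the shift's spread that the margin measures: how near either level comes to the true value is another matter. Worked on this step, -30.9 kcal/mol plus 1.9 kcal/mol makes -29.0 kcal/mol, where ωB97M-V/def2-TZVP gives -29.3 kcal/mol, 0.3 kcal/mol away, inside the margin.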